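The first thing the forecaster thought about was what two separate molecules would have to pay in order to meet. The drawing that prompted this thought is `CC(C)(C)[C:4]#[N+:7][N-:5]C.NC(=O)[CH:9]=[CH2:3]>>CC(C)(C)[C:4]1=[N:7][N:5](C)[CH2:3][C@H:9]1C(N)=O`. As drawn, from left to right, this step is a 1,3-dipolar cycloaddition of a nitrile imine to an alkene. Here partner A is `C[N-:5][N+:7]#[C:4]C(C)(C)C`, which bears C4, N5 and N7, and partner B is `[CH2:3]=[CH:9]C(N)=O`, which bears C3 and C9.

The drawing alone settles what must change. Two bonds form, C4-C9 and N5-C3. C4-N7 is drawn triple on the left and double on the right, and C9-C3 drops to a single bond. The product is drawn with a five-membered ring. C4 bears the tert-butyl group, C9 bears the amide group and N5 bears a methyl group.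

What could be said of the cost before any calculation? The forecaster reasoned that two molecules joining would lose translational and rotational freedom, and that this would lift the free-energy barrier above the enthalpic one. The forecaster argued that C4 should be the nucleophilic end of partner A and C3 the electrophilic site of partner B. It concluded that the drawn pairing of C4 with C9 would be a mismatch that should add to the barrier. The forecaster expected the tert-butyl group on C4 to add further cost beside the amide group on C9. It also expected that group to hold C4-C9 at a greater distance than N5-C3 at the transition state. The forecaster expected an early transition state with both forming bonds still long.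

The first thing to establish is the height of the climb, and that needs a convention. Unless something else is named, an energy here is a free energy (harmonic, 1 atm) at M06-2X/def2-TZVP on geometries from B3LYP-D3(BJ)/def2-SVP in the gas phase and a barrier is counted from the separated molecules. Before trusting any single figure, a sceptic asks how much the answer depends on the method. Level after level on the same structures (the saddle point and the minima on both sides, from B3LYP-D3(BJ)/def2-SVP), the barrier in free energy (harmonic, 1 atm) above the separated molecules in the gas phase reads 10.9 kcal/mol at B3LYP-D3(BJ)/def2-SVP, 20.6 kcal/mol at B3LYP/6-31G(d), 9.8 kcal/mol at B3LYP-D3(BJ)/6-31G(d), 13.9 kcal/mol at PBE0-D3(BJ)/def2-TZVP and 16.0 kcal/mol at M06-2X/def2-TZVP. The blind forecast of 22.0 kcal/mol for the barrier in free energy (harmonic, 1 atm) above the separated molecules at M06-2X/def2-TZVP//B3LYP-D3(BJ)/def2-SVP in the gas phase came out 6.0 kcal/mol too high.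

The other end of the path has to be known as well. The calculation sets the overall balance of the step at a -48.0 kcal/mol reaction energy at M06-2X/def2-TZVP//B3LYP-D3(BJ)/def2-SVP in the gas phase, in free energy (harmonic, 1 atm), between the separate, relaxed molecules of the two sides.

What does the climb pay for? One part is the bending of each partner into its transition-state shape, and the electronic distortion energy of partner A at B3LYP-D3(BJ)/def2-SVP in the gas phase, 11.0 kcal/mol, is larger than that of partner B, 5.1 kcal/mol. Against this, the calculation has an electronic interaction energy of -22.1 kcal/mol between the two distorted partners at the transition state at B3LYP-D3(BJ)/def2-SVP in the gas phase. Which pairing of frontier orbitals has the narrower gap? The gap from the HOMO of partner A to the LUMO of partner B at B3LYP-D3(BJ)/def2-SVP, 4.5 eV, is smaller than the gap from the HOMO of partner B to the LUMO of partner A at B3LYP-D3(BJ)/def2-SVP, 6.6 eV.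

Next comes the geometry of the saddle point, one forming bond at a time. The optimised structure has a C4-C9 distance of 2.38 Å at the transition state. The forecast of 2.35 Å for C4-C9 came out 0.03 Å too short, which counts as a hit. Turning to the nitrogen end, the same structure has an N5-C3 distance of 2.33 Å. The forecast of 2.25 Å for N5-C3 came out 0.08 Å too short, which counts as a hit. How far are those atoms from their final separation? The product end of the path has a C4-C9 distance of 1.53 Å at the product end of the path and an N5-C3 distance of 1.47 Å.

Distance says where atoms stand, and what still has to be asked is how much bond exists there. By bond order is meant the Wiberg bond order in the IAO basis, by charge the IAO charge, at B3LYP-D3(BJ)/def2-SVP. The forming bonds carry C4-C9 with a bond order of 0.22 at the transition state and N5-C3 with a bond order of 0.25. Among the bonds already present, the saddle point has C4-N7 with a bond order of 2.13, C9-C3 with a bond order of 1.64 and N5-N7 with a bond order of 1.39. Has charge crossed between the partners by this point? Partner A has given up 0.09 e of charge at the transition state, and partner B has taken up 0.09 e of charge at the transition state.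

Is one forming bond in front of the other? At the transition state, N5-C3 and C4-C9 are about equally far along, and the calculation assigns a synchronicity of 0.94 at the transition state. Does the path pause anywhere? The path has a single stage, and along the path N5-C3 and C4-C9 change together. How far has the whole event come at the saddle point? The two forming bonds have made 24% of their change in bond order on average at the transition state. The blind forecast that the transition state would be early holds: this is an early transition state.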